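On seeing `FC(F)[C@H:8]([O:5][CH:9]=[CH2:6])[CH:1]=[CH2:4]` and its product `FC(F)/[CH:8]=[CH:1]/[CH2:4][CH2:6][CH:9]=[O:5]`, the forecaster thought of a shift around six atoms in the chair arrangement. The drawn structures show what has to happen. O5-C8 breaks and C6-C4 forms, C9-O5 rises to a double bond and C8-C1 rises to a double bond, while C6-C9 drops to a single bond and C1-C4 drops to a single bond. The difluoromethyl group stands on C8.

The forecaster reasoned from that group. It thought that the fluorines would work against any positive charge growing on C8 as the bond to oxygen stretches. The forecaster expected the breaking of that bond to be held back somewhat, and it expected a barrier slightly above that of a parent ether without the group. The forecaster saw nothing on the allyl ends that should help the new carbon-carbon bond. For the geometry, the forecaster pictured a long forming bond and a moderately stretched breaking bond. The forecaster judged the change from vinyl ether to aldehyde to be strongly downhill, and on that ground it guessed an early transition state.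

What has to be known first is whether the saddle point is a true one. The optimised structure has a single imaginary frequency of 429i cm-1, and its reacting atoms form a ring of six atoms in a chair.

How long is the new bond there? The calculation finds C6-C4 at 2.38 Å at the transition state. On this distance, the forecast of 2.28 Å for C6-C4 came out 0.10 Å too short, which counts as a hit.

What of the bond to oxygen? It starts as O5-C8 at 1.42 Å at the reactant end of the path, and the saddle point shows O5-C8 at 1.91 Å at the transition state. The forecast of 1.92 Å for O5-C8 came out 0.01 Å too long, which counts as a hit.

Lengths alone do not tell how far a bond has changed, and a measure has to be fixed for that: bond orders are Wiberg bond orders in the IAO basis and charges are IAO charges, at B3LYP-D3(BJ)/def2-SVP. By this measure C6-C4 stands at 30% of its change in bond order at the transition state, and O5-C8 stands at 54% of its change in bond order. Over both bonds, on average the two forming and breaking bonds stand at 42% of their change in bond order. As to where the saddle point lies on the way, the blind forecast that the transition state would be early does not hold: this is a central transition state.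

How high is the climb? An energy needs its convention named: the level is ωB97X-D/def2-SVP//B3LYP-D3(BJ)/def2-SVP in the gas phase and the energies are given in electronic energy, unless something else is named; a barrier is counted from the reactant at its lowest located minimum. The whole step comes with a -21.7 kcal/mol reaction energy in electronic energy between the separate, relaxed molecules of the two sides at ωB97X-D/def2-SVP//B3LYP-D3(BJ)/def2-SVP in the gas phase. Does the medium matter? In the calculation, going from the gas phase to the SMD (solvation model based on density) continuum model of acetonitrile at B3LYP-D3(BJ)/def2-SVP, in electronic energy, moves the barrier, counted from the reactant at its lowest located minimum, by 0.8 kcal/mol, which counts as about the same. How much hangs on the functional can be asked of the geometry level itself, which has a barrier in electronic energy above the reactant at its lowest located minimum at B3LYP-D3(BJ)/def2-SVP in the gas phase that comes to 25.4 kcal/mol. The value to be judged is a barrier in electronic energy above the reactant at its lowest located minimum at ωB97X-D/def2-SVP//B3LYP-D3(BJ)/def2-SVP in the gas phase that comes to 32.1 kcal/mol. Against it, the blind forecast of 29.0 kcal/mol for the barrier in electronic energy above the reactant at its lowest located minimum at ωB97X-D/def2-SVP//B3LYP-D3(BJ)/def2-SVP in the gas phase came out 3.1 kcal/mol too low.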